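Which bonds change in this nitro ester, and what does its barrier tell me for a next step of the same class?

Let us start with the groups in the step as drawn, `COC(=O)[C:3]1([N+:7](=[O:9])[O-:4])CCCCC[CH2:1]1>>COC(=O)[C:3]1=[CH:1]CCCCC1.[N:7](=[O:9])[OH:4]`. As drawn, from left to right, this step is a five-centre loss of nitrous acid from a nitroalkane.

The reactant `COC(=O)[C:3]1([N+:7](=[O:9])[O-:4])CCCCC[CH2:1]1` is a cycloheptane, with a seven-membered ring of carbon atoms. C3 is a ring carbon that bears no hydrogen: it carries the nitro group through C3-N7 and also a methyl ester group. Its ring neighbour C1 is a methylene carbon, and H1 is one of its two hydrogens. In the nitro group, N7 has a formal positive charge, O9 is doubly bonded to it, and O4 is singly bonded to it and has a formal negative charge.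

O4 takes H1 from C1: the H1-O4 bond forms and the H1-C1 bond breaks. The C3-N7 bond breaks as well. In the ring of `COC(=O)[C:3]1=[CH:1]CCCCC1`, C1-C3 rises to a double bond; C1 now bears one hydrogen, and C3 bears the ester group as its only substituent. The nitro group leaves as `[O:9]=[N:7][OH:4]`, where O4 now bears the former H1.

Barriers from the reactant at its lowest located minimum, in electronic energy, in the gas phase, on geometries optimised at B3LYP-D3(BJ)/def2-SVP. -1.5 kcal/mol: by so much this step's barrier moves from B3LYP-D3(BJ)/def2-SVP, 38.4 kcal/mol, to B3LYP-D3(BJ)/def2-TZVP, 36.9 kcal/mol. Of its class 94 steps are computed alike: for them that move has a median of -1.6 kcal/mol, and eight of ten lie between -2.5 kcal/mol and -0.7 kcal/mol: this step lies inside that span. For a next step computed alike expect the barrier at B3LYP-D3(BJ)/def2-TZVP within 0.9 kcal/mol of its barrier at B3LYP-D3(BJ)/def2-SVP plus the class's median: of the steps counted, eight of ten or more bear that out. By themselves this step's two barriers differ by 1.5 kcal/mol; the sum with the median, 36.8 kcal/mol, is 0.1 kcal/mol off, within the allowance. This step is itself among the 94 steps counted.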